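`C[SiH:9](C)[C@H:2]1[CH:5]=[CH:7][CH:3]=[C:8]1c1ccccc1F`

As drawn, the dimethylsilyl group sits on C2, a ring carbon that also holds one hydrogen, and the silicon atom Si9 carries two methyl groups and a hydrogen of its own. C2 has two ring neighbours: C5, which holds one hydrogen, and C8, which holds no hydrogen and carries a phenyl ring with a fluorine on the carbon next to its point of attachment. The reactant's ring has five carbon atoms, four of them in two double bonds. Around the ring the sequence runs C2, C5, C7, C3, C8 and back to C2, and C7 and C3 each hold one hydrogen. The labelled reaction is `C[SiH:9](C)[C@H:2]1[CH:5]=[CH:7][CH:3]=[C:8]1c1ccccc1F>>C[SiH:9](C)[C@@H:5]1[CH:2]=[C:8](c2ccccc2F)[CH:3]=[CH:7]1`.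

In this step the dimethylsilyl group moves from C2 to C5: Si9-C5 forms and Si9-C2 breaks. In the same step C2-C8 rises to a double bond and C7-C3 rises to a double bond, while C5-C7 drops to a single bond and C3-C8 drops to a single bond.

The product is again a cyclopentadiene. C5 is now the saturated ring carbon, holding the dimethylsilyl group and its own hydrogen. C2 keeps its hydrogen and lies in the ring between C5 and C8, and C8 keeps the fluorophenyl group. In the reactant the carbon bearing silicon is bonded directly to the carbon bearing the fluorophenyl group; in the product one ring carbon, C2, separates them. The fluorine, the methyl groups and the bond from C8 to the fluorophenyl ring are drawn the same on both sides. Reactant and product are isomers, and the drawings fix their connections alone, with nothing on the energy of the path between them. Each drawing has one stereocentre: C2 in the reactant, C5 in the product.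

As drawn, this reaction is a [1,5]-sigmatropic shift of a silyl group around a cyclopentadiene ring; a card of that class is counted over 43 such reactions that we have computed ourselves, each with a path that joins its two ends; all of them are computed here along the path that moves the silyl group from the saturated ring carbon to the neighbouring ring carbon on the side away from the ring's other group, and start from a 5-(dimethylsilyl)cyclopentadiene with a group at position 1, a 5-silylcyclopentadiene with a group at position 1 or a 5-(trimethylsilyl)cyclopentadiene with a group at position 1; this reaction, of which the same holds, is not among them. Energies are electronic energies at ωB97M-V/def2-TZVP//B3LYP-D3(BJ)/def2-SVP in the gas phase; a barrier counts from the minimum at the reactant end of the path. The card's median barrier, 12.8 kcal/mol, serves as the estimate for this reaction; eight of ten of the card's barriers lie between 12.3 kcal/mol and 14.3 kcal/mol. The card's test on itself: each member is left out in turn and given the median of the others; the mean absolute error is 0.7 kcal/mol, and 91% of the estimates lie within two kcal/mol. Calculated, this reaction's barrier is 13.2 kcal/mol. That lies inside the span of the card's middle eight tenths. At 0.4 kcal/mol too low, the estimate's miss is about as large as the card's mean error of 0.7 kcal/mol. At the saddle point, for Si9-C5 the card's middle eight tenths run from 2.14 Å to 2.20 Å; the median of all, 2.15 Å, is the estimate; the calculated length, 2.19 Å, lies 0.04 Å from it; for Si9-C2 the card's middle eight tenths run from 2.14 Å to 2.19 Å; the median of all, 2.16 Å, is the estimate; the calculated length, 2.18 Å, lies 0.02 Å from it. The saddle point is central, judged by how far the bond changes have come.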